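The groups at the reacting atoms can be read off the drawn reaction, `C/[N+:6]([CH2-:3])=[CH:4]/C#N.C[C:1](C)=[CH2:8]>>C[N:6]1[CH2:3][C:1](C)(C)[CH2:8][C@@H:4]1C#N`. As drawn, from left to right, this step is a 1,3-dipolar cycloaddition of an azomethine ylide to an alkene. In the ylide, N6 bears a methyl group and a formal positive charge. It is bonded to two carbons: C3, a methylene end with the formal negative charge, and C4, which bears one hydrogen and the cyano group and is joined to N6 by a double bond. In the alkene, C1 bears two methyl groups and C8 is a methylene end, with a double bond between them. Two bonds form: C4-C8 forms between the cyano-bearing carbon and the methylene end of the alkene, and C3-C1 forms between the methylene end of the ylide and the dimethyl-substituted carbon. C8-C1 drops to a single bond, and the double bond at N6 becomes a single bond, which leaves the nitrogen neutral. The product has a new five-membered ring, in which C1 is a quaternary carbon and C4, bearing hydrogen and the cyano group, is a stereocentre. Both barriers count from the separated molecules, at B3LYP-D3(BJ)/def2-SVP in the gas phase, with geometries and harmonic frequencies of that level; in this class two molecules meet at the saddle point. The zero-point energy is the vibrational energy left at absolute zero; the saddle point's share less the starting point's is added to the electronic barrier. The electronic barrier of this step, 2.9 kcal/mol, becomes 4.8 kcal/mol with zero-point energy: the correction amounts to +1.9 kcal/mol. Over 62 counted steps of the class: a median correction of +1.6 kcal/mol, +1.2 kcal/mol to +1.8 kcal/mol for four in five; this step's correction lies over that range. The rule to carry over: electronic barrier plus 1.6 kcal/mol gives the barrier with zero-point energy, within 0.4 kcal/mol for at least four in five counted steps. 2.9 kcal/mol plus 1.6 kcal/mol makes 4.5 kcal/mol; computed: 4.8 kcal/mol; the gap, 0.3 kcal/mol, lies inside the margin; the margin is the longer of that range's two sides from the median, so a step beyond the end nearer the median can still lie inside it.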